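Question: for the loss of molecular hydrogen from `CN1C[C@H]1C=O`, how high is the barrier, and how does that number move when the level of theory is changed on the same set of optimised geometries?

Answer. Start with the reactant as drawn, `O=C[C@H]1[N:3]([CH3:7])[CH2:4]1`. It is a three-membered ring made of the nitrogen N3, the ring carbon C4 and a stereogenic carbon that carries the aldehyde group. N3 bears a methyl group, whose carbon is C7. C4 and C7 are both bonded to N3, and each of them holds one of the two hydrogen atoms that leave, H4 on C4 and H7 on C7.

The products are `O=C[C@H]1[N+:3]([CH2-:7])=[CH:4]1` and `[H][H]`. Reading the two sides against each other gives the bond changes. C4-H4 breaks, C7-H7 breaks, and H7-H4 forms as the bond of the departing hydrogen molecule. In the product as drawn, N3 carries a positive formal charge and is doubly bonded to C4, while C7 is left as a methylene end with a negative formal charge. The aldehyde group and its ring carbon are drawn the same on both sides. At the saddle point the reacting atoms H7, C7, N3, C4 and H4 form a ring of five atoms.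

Two carbon-hydrogen bonds are given up and the organic product is drawn with separated charges. How high is the barrier, and what does the reaction cost between the two minima? On conventions, what follows is electronic energy at B3LYP-D3(BJ)/def2-SVP in the gas phase wherever nothing else is named, with each barrier counted from the minimum at the reactant end of the path. For this step the calculation gives an 82.0 kcal/mol barrier in electronic energy above the minimum at the reactant end of the path at B3LYP-D3(BJ)/def2-SVP in the gas phase. Alongside it stands a reaction energy of 68.9 kcal/mol in electronic energy between the minima at the two ends of the path at B3LYP-D3(BJ)/def2-SVP in the gas phase.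

What does the same functional give once its dispersion term is left out? The single points yield an 83.6 kcal/mol barrier in electronic energy above the minimum at the reactant end of the path at B3LYP/def2-SVP//B3LYP-D3(BJ)/def2-SVP in the gas phase. Between the minima they yield a reaction energy of 68.5 kcal/mol in electronic energy between the minima at the two ends of the path at B3LYP/def2-SVP//B3LYP-D3(BJ)/def2-SVP in the gas phase. Stated as a shift, at B3LYP-D3(BJ)/def2-SVP, in electronic energy, the D3(BJ) dispersion term lowers the barrier, counted from the minimum at the reactant end of the path, by 1.6 kcal/mol.

What does the other functional with its own basis set give? The calculation arrives at a 90.1 kcal/mol barrier in electronic energy above the minimum at the reactant end of the path at M06-2X/def2-TZVP//B3LYP-D3(BJ)/def2-SVP in the gas phase. Its companion value is a reaction energy of 72.8 kcal/mol in electronic energy between the minima at the two ends of the path at M06-2X/def2-TZVP//B3LYP-D3(BJ)/def2-SVP in the gas phase. Against the geometry's own level, going from B3LYP-D3(BJ)/def2-SVP to M06-2X/def2-TZVP//B3LYP-D3(BJ)/def2-SVP, in electronic energy in the gas phase, raises the barrier, counted from the minimum at the reactant end of the path, by 8.0 kcal/mol.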